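Look at the reactant `[CH2:6]=[CH:8][O:5][C@@H:2]([CH:9]=[CH2:1])c1ccccc1` before anything else. C2 carries three things: a phenyl ring, the ether oxygen O5 and the vinyl group made of C9 and C1. On the other side of O5 sits a second vinyl group, C8 and C6. Count from C1 through C9, C2, O5 and C8 to C6 and you have six atoms, and in the transition state they make a ring in a chair shape. What must happen to reach `[O:5]=[CH:8][CH2:6][CH2:1]/[CH:9]=[CH:2]/c1ccccc1`? C6-C1 forms and O5-C2 breaks. C8-O5 rises to a double bond, and so does C2-C9. C6-C8 drops to a single bond, and so does C9-C1.

What would you guess from the drawings alone? A forecaster reasoned that the phenyl ring on C2 should stabilise that carbon while its bond to oxygen stretches. It therefore expected the barrier to be lowered against an allyl vinyl ether without the ring. The forecaster thought the new carbonyl double bond would be the main driving force, and it expected the conjugation of the new alkene with the phenyl ring to add to the energy released.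

Now you need a convention: what follows is electronic energy at M06-2X/def2-TZVP on geometries from B3LYP-D3(BJ)/def2-SVP in the gas phase wherever nothing else is named, with each barrier counted from the reactant at its lowest located minimum. For this saddle point the calculation gives a barrier of 31.5 kcal/mol. On the height of the step, the forecast of 23.0 kcal/mol for the barrier came out 8.5 kcal/mol too low. On the energy of the whole step, the blind forecast of -23.0 kcal/mol for the reaction energy between the separate, relaxed molecules of the two sides at M06-2X/def2-TZVP came out 4.9 kcal/mol too low.

Which other numbers may be called the barrier? Zero-point energy is the vibrational energy that a molecule keeps even at absolute zero. At this level, going from electronic energy to electronic energy with zero-point energy lowers the barrier by 1.5 kcal/mol. Enthalpy adds the thermal energy content. Here going from electronic energy to enthalpy lowers the barrier by 1.8 kcal/mol. Free energy brings in the entropy term as well. At this level, going from electronic energy to free energy (harmonic, 1 atm) moves the barrier by 0.9 kcal/mol, which counts as about the same. The treatment after Grimme blends, for each vibration, the entropy of a harmonic oscillator with that of a free rotor, and the softer the vibration, the more of the rotor goes in. The standard state fixes the concentration to which the free energy refers. With both choices made, this level gives a barrier of 30.5 kcal/mol in free energy (low modes after Grimme, 1 M) above the reactant at its lowest located minimum at M06-2X/def2-TZVP//B3LYP-D3(BJ)/def2-SVP in the gas phase.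

From where do you count? Starting elsewhere, the calculation gives a barrier of 29.5 kcal/mol in electronic energy above the minimum at the reactant end of the path at M06-2X/def2-TZVP//B3LYP-D3(BJ)/def2-SVP in the gas phase.

And the level of theory? Keep the geometry and change only the method: on this one geometry the barrier in electronic energy above the reactant at its lowest located minimum comes to 24.5 kcal/mol at B3LYP-D3(BJ)/def2-SVP, 22.1 kcal/mol at B3LYP-D3(BJ)/def2-TZVP, 28.0 kcal/mol at PBE0-D3(BJ)/def2-SVP, 33.4 kcal/mol at ωB97M-V/def2-SVP and 31.5 kcal/mol at M06-2X/def2-TZVP.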